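Study notes on one forecast, kept for later. The forecaster could see the structures, the bonds that change, the level, the medium and what was asked; it could see no number from the calculation. Drawn with its labels, the step is `C[C:4]#[N+:1][O-:8].CN(C)[C:7]#[C:3]C>>CN(C)[c:7]1[c:4](C)[n:1][o:8][c:3]1C`. As drawn, from left to right, this step is a 1,3-dipolar cycloaddition of a nitrile oxide to an alkyne. Partner A is `C[C:4]#[N+:1][O-:8]`, which bears N1, C4 and O8, and partner B is `C[C:3]#[C:7]N(C)C`, which bears C3 and C7.

Reading the drawing first: in partner A, C4 carries a methyl group and is joined to N1, which bears the formal plus charge, and O8 bears the formal minus charge. In partner B, C7 carries the dimethylamino group and C3 carries a methyl group. Two bonds form, C4-C7 and O8-C3, and a ring of five atoms closes through C4, N1, O8, C3 and C7.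

The forecaster thought that the amino group would polarise the triple bond strongly. The forecaster reasoned that C7 would be poor in electrons and that C3 would carry a build-up of negative charge. The forecaster judged that the oxygen end of the dipole would be a poor acceptor. It expected the electrophilic carbon C4 to govern the bonding. The barrier from the complex should sit beneath that of a simple alkyne with the same dipole, thanks to the donor group. A transition state with so polarised a partner should be early on the path. The forecaster expected C4-C7 to be the shorter forming bond at that point, and it expected O8-C3 to stay long.

Now to the transition state itself. It has a single imaginary frequency of 453i cm-1. The optimised structure has C4-C7 at 2.22 Å at the transition state. The forecast of 2.20 Å for C4-C7 came out 0.02 Å too short, which counts as a hit. On the oxygen side there is O8-C3 at 2.35 Å. The forecast of 2.65 Å for O8-C3 came out 0.30 Å too long. For scale, the closed ring has C4-C7 at 1.44 Å at the product end of the path and O8-C3 at 1.35 Å.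

Next, how far the bonds have come. Charges are IAO charges and bond orders are Wiberg bond orders in the IAO basis, at B3LYP-D3(BJ)/def2-SVP. The two new bonds appear with C4-C7 with a bond order of 0.27 at the transition state and O8-C3 with a bond order of 0.20. The bonds of the two partners stand at N1-O8 with a bond order of 1.40, C4-N1 with a bond order of 2.12 and C7-C3 with a bond order of 2.44. C4-C7 stands at 23% of its change in bond order, and O8-C3 stands at 17% of its change in bond order. The two forming bonds have made 20% of their change in bond order on average. The blind forecast that the transition state would be early holds: this is an early transition state. Along the path the bonds change in one stage.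

On the frontier orbitals, the calculation has the HOMO of partner B at -5.2 eV at B3LYP-D3(BJ)/def2-SVP and the LUMO of partner A at 0.8 eV at B3LYP-D3(BJ)/def2-SVP. The gap from the HOMO of partner B to the LUMO of partner A at B3LYP-D3(BJ)/def2-SVP, 6.0 eV, is smaller than the gap from the HOMO of partner A to the LUMO of partner B at B3LYP-D3(BJ)/def2-SVP, 8.3 eV.

Last come the energies. For these, the level is ωB97M-V/def2-TZVP//B3LYP-D3(BJ)/def2-SVP in the gas phase, the energies are given in free energy (low modes after Grimme, 1 atm) and a barrier is counted from the complex of the two partners, unless something else is named. The step as a whole comes with a reaction energy that comes to -70.4 kcal/mol in free energy (low modes after Grimme, 1 atm) between the minima at the two ends of the path at ωB97M-V/def2-TZVP//B3LYP-D3(BJ)/def2-SVP in the gas phase. Between the complex and the transition state stands a barrier that comes to 25.7 kcal/mol in free energy (low modes after Grimme, 1 atm) above the complex of the two partners at ωB97M-V/def2-TZVP//B3LYP-D3(BJ)/def2-SVP in the gas phase. The blind forecast of 11.0 kcal/mol for the barrier in free energy (low modes after Grimme, 1 atm) above the complex of the two partners at ωB97M-V/def2-TZVP//B3LYP-D3(BJ)/def2-SVP in the gas phase came out 14.7 kcal/mol too low.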